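Read the bonds to make and to break, by their atom labels, off the drawing: `ClC(Cl)(Cl)[C:6]([O:8][C@@H:1](C1CCC1)[CH:9]=[CH2:7])=[NH:5]>>ClC(Cl)(Cl)[C:6](=[O:8])[NH:5][CH2:7]/[CH:9]=[CH:1]/C1CCC1`. As drawn, from left to right, this step is a [3,3]-sigmatropic rearrangement of an allylic imidate to an amide (the Overman type). The new bond is N5-C7, and the bond that breaks is O8-C1. In the reactant, C6 carries a trichloromethyl group, a single bond to O8 and a double bond to N5, and N5 bears one hydrogen. O8 is joined to C1, a stereocentre that also carries one hydrogen, a cyclobutyl ring and a vinyl group. In that vinyl group, C9 is the inner carbon, with one hydrogen, and C7 is the methylene end. C6-O8 rises to a double bond and N5-C6 drops to a single bond, which makes C6 the carbonyl carbon of the amide. C1-C9 rises to a double bond and C9-C7 drops to a single bond. In the product, N5 links C6 to C7, a methylene carbon joined to C9. C1 is a stereocentre no longer, and the alkene between C9 and C1 is drawn trans. One level serves throughout, B3LYP-D3(BJ)/def2-SVP, and the energies are electronic; the geometries are those optimised in the gas phase, and a solvent model enters by single-point energies on them; as its zero a barrier has the reactant at its lowest located minimum. For this step the calculation gives a barrier of 26.3 kcal/mol in the gas phase and of 25.3 kcal/mol in a conductor-like polarizable continuum model of toluene, and the shift is -1.0 kcal/mol. Looking at all 395 counted steps of this class, the same change of medium shifts the barrier by -1.0 kcal/mol in the median, and by -1.7 kcal/mol to -0.2 kcal/mol in eight of ten; this step, itself counted, lies within that span. With a further step of the class in view, the estimate of the barrier in the conductor-like model of toluene is the value in the gas phase less 1.0 kcal/mol, the margin being 0.8 kcal/mol, the span's greatest distance from the median; the margin is as wide as the shift scatters in the class and says nothing of a model's accuracy; at 0.8 kcal/mol the margin is over half of the median's 1.0 kcal/mol: the rule says which way the barrier shifts rather than how far. Put to this step, the rule gives 26.3 kcal/mol less 1.0 kcal/mol, or 25.3 kcal/mol: to the tenth the barrier computed in the conductor-like model of toluene; the barrier in the gas phase, left as it is, lies 1.0 kcal/mol from the value computed in the conductor-like model of toluene.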